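`F/[CH:7]=[CH:5]/[CH:1]=[CH2:9].CC(C)[CH:4]=[O:3]`

The ring in which the bonds change has six atoms: C9, C1, C5 and C7 of the diene, and O3 and C4 of the aldehyde; the transition state that joins them is endo. The diene is `F/[CH:7]=[CH:5]/[CH:1]=[CH2:9]`, an open chain of four carbons. C7 and C5 are joined by a double bond, C1 and C9 by another, and C5 and C1 by a single bond. The terminal carbon C7 carries a fluorine atom and one hydrogen, while the other terminal carbon, C9, is a methylene end with no substituent. The inner carbons C5 and C1 carry one hydrogen each. The aldehyde is `CC(C)[CH:4]=[O:3]`. Its carbonyl carbon C4 carries one hydrogen and an isopropyl group, and its oxygen O3 is bonded to C4 alone.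

At the methylene end of the diene, C9-C4 forms, a new carbon-carbon bond to the carbonyl carbon. At the fluorine-bearing end, C7-O3 forms, a new carbon-oxygen bond to the carbonyl oxygen. In the same step, C1-C5 rises to a double bond, C9-C1 drops to a single bond, C5-C7 drops to a single bond, and C4-O3 drops to a single bond.

The product is `CC(C)[C@@H:4]1[CH2:9][CH:1]=[CH:5][C@H:7](F)[O:3]1`, a six-membered ring of five carbons and one oxygen. O3 stands in the ring between C4 and C7, the two substituted carbons. The isopropyl group sits on C4, which also bears one hydrogen and is bonded to the ring methylene carbon C9. The fluorine atom sits on C7, which bears one hydrogen and is bonded to C5. The only double bond of the ring lies between C1 and C5. Both C4 and C7 are stereocentres, each drawn with a defined configuration.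

For this reaction's class there is a card, counted over 33 reactions that we computed ourselves; as drawn, each is a hetero-Diels-Alder reaction of a diene with a heterodienophile, and each has a path that joins its two ends; all of them are computed here along the path that takes the endo approach, and pair butadiene or a 1-substituted open-chain diene with an aliphatic aldehyde. The level is ωB97M-V/def2-TZVP//B3LYP-D3(BJ)/def2-SVP in the gas phase, the energies are electronic, and a barrier counts from the separated molecules. The card's median barrier is 26.2 kcal/mol, and eight of ten of its barriers lie between 22.6 kcal/mol and 29.4 kcal/mol. With each member left out in turn, the median of the others misses its barrier by 2.4 kcal/mol on the mean and comes within two kcal/mol for 55% of them. This reaction's own estimate, made without it, is 26.4 kcal/mol. Its calculated barrier is 22.9 kcal/mol. That lies inside the span of the card's middle eight tenths. The estimate came out 3.5 kcal/mol too high, a miss larger than the card's mean error of 2.4 kcal/mol. At the saddle point, C9-C4 measures 1.99 Å to 2.15 Å in eight of ten of the card's reactions, 2.06 Å by the card's estimate and 2.06 Å in the calculation; C7-O3 measures 1.87 Å to 2.05 Å in eight of ten of the card's reactions, 1.97 Å by the card's estimate and 2.02 Å in the calculation. Judged by how far the bond changes have come, the transition state is early.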